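`CCS/[CH:2]=[CH:3]/[CH:6]=[CH2:9].FC(F)[CH:8]=[O:1]`

What changes in the cycloaddition of a diene with the aldehyde `O=CC(F)F` when the 2-furyl group on C2 of the diene is exchanged for an ethylthio group? Start with the drawings. The ethylthio member is `CCS/[CH:2]=[CH:3]/[CH:6]=[CH2:9].FC(F)[CH:8]=[O:1]>>CCS[C@@H:2]1[CH:3]=[CH:6][CH2:9][C@@H:8](C(F)F)[O:1]1`, and the 2-furyl member is `c1coc(/[CH:2]=[CH:3]/[CH:6]=[CH2:9])c1.FC(F)[CH:8]=[O:1]>>FC(F)[C@H:8]1[CH2:9][CH:6]=[CH:3][C@H:2](c2ccco2)[O:1]1`. In both, the diene is the chain C2, C3, C6, C9, with the varied group on C2 and a methylene end at C9. The aldehyde brings O1 and C8, and C8 carries the difluoromethyl group. C9-C8 forms and C2-O1 forms, closing a ring of six atoms. In the same step, C3-C2 drops to a single bond, C9-C6 drops to a single bond, C8-O1 drops to a single bond, and C6-C3 rises to a double bond. So the varied group sits directly on an atom that gains a bond, at the opposite end of the diene from C9.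

Two things are open. How high is the barrier in each member? And what happens at the transition state to the bond closing on C2 and to the one closing on C9?

For the energies, unless something else is named, an energy here is an electronic energy at ωB97M-V/def2-TZVP on geometries from B3LYP-D3(BJ)/def2-SVP in the gas phase and a barrier is counted from the separated molecules. In the calculation, going from the 2-furyl member to the ethylthio member lowers the barrier in electronic energy above the separated molecules at ωB97M-V/def2-TZVP//B3LYP-D3(BJ)/def2-SVP in the gas phase by 3.9 kcal/mol, from 17.1 kcal/mol to 13.2 kcal/mol. Beside this stands a second comparison, in which the barrier in electronic energy above the separated molecules at B3LYP-D3(BJ)/def2-SVP in the gas phase for the 2-furyl member, 10.9 kcal/mol, is higher than that for the ethylthio member, 5.4 kcal/mol.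

Now the transition states, one bond at a time. The varied group stands on C2. The bond to ask about to begin with is C2-O1. How long is it in each member? In the optimised structures, C2-O1 at the transition state of the ethylthio member, 2.34 Å, is longer than that bond at the transition state of the 2-furyl member, 2.26 Å.

The other new bond, C9-C8, closes at the methylene end, and bond orders now come in. The bond orders are of Wiberg's kind, in the IAO basis, at B3LYP-D3(BJ)/def2-SVP. Here the calculation finds that the two members are about the same in the C9-C8 distance and the mean share of their change in bond order that the two forming bonds have made, all at the transition state.

Which of the two new bonds has come further within each member? At the transition state of the ethylthio member, C9-C8 is further along than C2-O1, and C9-C8 is further along than C2-O1 at the transition state of the 2-furyl member. How evenly do the two bonds change? In the computed structures, the synchronicity at the transition state of the ethylthio member, 0.55, is smaller than that at the transition state of the 2-furyl member, 0.61. Where does each transition state sit on the path? The transition state is early in both members. And where does the step end? For the products, the reaction energy in electronic energy between the separate, relaxed molecules of the two sides at ωB97M-V/def2-TZVP//B3LYP-D3(BJ)/def2-SVP in the gas phase for the ethylthio member, -36.0 kcal/mol, is lower than that for the 2-furyl member, -30.6 kcal/mol.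

Does the C2-O1 distance at the transition state go along with the barrier here?

In this pair the lower barrier in electronic energy above the separated molecules at ωB97M-V/def2-TZVP//B3LYP-D3(BJ)/def2-SVP in the gas phase goes with the longer C2-O1 distance at the transition state.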